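`COC(=O)[c:7]1c(=O)o[cH:6][cH:1][cH:5]1.CS[C:4](C)=[CH2:3]`

Two bonds have to be made, C7-C3 and C6-C4, and none has to be broken outright in this reaction: `COC(=O)[c:7]1c(=O)o[cH:6][cH:1][cH:5]1.CS[C:4](C)=[CH2:3]>>COC(=O)[C@:7]12C(=O)O[C@H:6]([CH:1]=[CH:5]1)[C@@:4](C)(SC)[CH2:3]2`. As drawn, from left to right, this step is a Diels-Alder reaction of a 2-pyrone with an alkene.

The pyrone is a six-membered ring of five carbons and one oxygen. Going round it from C7, the ring runs through C5, C1 and C6 to the ring oxygen, then through the lactone carbonyl carbon back to C7. Written with alternating double bonds, it has one at C7-C5 and one at C1-C6. C7 bears the methyl ester group and no hydrogen, while C5, C1 and C6 bear one hydrogen each. The alkene has two carbons: C3 is a plain methylene end, and C4 bears a methyl group and a methylthio group.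

C7-C3 forms between the ester-bearing ring carbon and the methylene end. C6-C4 forms between the ring carbon bonded to oxygen and the sulfur-bearing alkene carbon. The other four changes are in bond order. C7-C5, C1-C6 and C3-C4 each drop to a single bond, and C5-C1 rises to a double bond.

The product has a new six-membered carbon ring, made up of C7, C3, C4, C6, C1 and C5, with the lactone unit bridging C7 and C6. C7 now bears four carbons, one of them the ester carbon. C6 bears its hydrogen and the lactone oxygen, and C4 keeps its methyl and methylthio groups. C3 is now a methylene link.

The geometries come from B3LYP-D3(BJ)/def2-SVP; the barriers, electronic energies in the gas phase, count from the separated molecules. -13.9 kcal/mol: by so much this step's barrier moves from B3LYP/def2-SVP, 31.1 kcal/mol, to B3LYP-D3(BJ)/def2-SVP, 17.2 kcal/mol. Its class, 31 steps computed alike, has a median of -12.5 kcal/mol for that change, with eight of ten from -13.8 kcal/mol to -11.2 kcal/mol: this step lies under the lower end of that span. What to allow for on a next step of this class computed alike: 1.3 kcal/mol around the barrier at B3LYP/def2-SVP with the class's median added, as in eight of ten or more of these steps. Tried on this step: 18.6 kcal/mol expected, 17.2 kcal/mol found at B3LYP-D3(BJ)/def2-SVP: off by 1.4 kcal/mol, outside the allowance.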